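How far along its path has this step come at its saddle point, and where does that stand among steps of its kind?

Start with the ring of atoms in which the bonds change, and read it from the reaction as drawn: `Br[C:5]#[N+:8][O-:4].O=C[C:7](F)=[CH2:3]>>O=C[C@:7]1(F)[C:5](Br)=[N:8][O:4][CH2:3]1`. At the saddle point the reacting atoms C5, N8, O4, C3 and C7 form a ring of five atoms, and the aldehyde's carbonyl group is s-cis to the reacting C7-C3 double bond. The step drawn here, read from left to right, is a 1,3-dipolar cycloaddition of a nitrile oxide to an alkene.

Take the two molecules in turn. The nitrile oxide `[O-:4][N+:8]#[C:5]Br` holds its three reacting atoms in a chain: C5, N8, O4. C5 bears a bromine atom and is joined to N8 by a triple bond. N8 carries the formal positive charge, and O4, at the end of the chain, carries the formal negative charge.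

The alkene `[CH2:3]=[C:7](F)C=O` brings the other two reacting atoms, joined by its double bond. C3 is the methylene end and bears only hydrogens. C7 is the substituted end, and it bears both a fluorine atom and an aldehyde group.

Now go through the bonds one at a time. Two bonds form. C5-C7 is a new bond between the carbon that bears bromine and the carbon that bears fluorine and the aldehyde group. O4-C3 is the other new bond, and it joins the oxygen to the methylene end. In the drawing, no bond breaks. C5-N8 drops to a double bond, and C7-C3 drops to a single bond. O4-N8 is drawn as a single bond on both sides, and the formal charges on N8 and O4 are gone in the product.

The product `O=C[C@@:7]1(F)[CH2:3][O:4][N:8]=[C:5]1Br` has a ring of five atoms as drawn: go round from C7 to C5, N8, O4, C3 and back to C7. C5 still bears its bromine and holds the double bond to N8. C7 has four different neighbours, namely fluorine, the aldehyde group, C5 and C3, and it is drawn as a stereocentre.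

C5-C7 and O4-C3 form in the same step. The question is then how much of the making of these two bonds has been done at the saddle point.

At B3LYP-D3(BJ)/def2-SVP in the gas phase: electronic energies, counted from the complex of the two partners; a bond's progress is the share made of its change in Wiberg bond order between the path's two ends. The barrier comes to 13.2 kcal/mol, the reaction energy to -38.6 kcal/mol. The saddle point in numbers: C5-C7 2.28 Å (bond order 0.25) and O4-C3 2.19 Å (bond order 0.28). 27%: so far, on the mean, the two forming bonds have come at the saddle point; over 1,461 steps of the class, computed alike, the median is 26%, and the middle eight tenths run from 21% to 31%: this step lies inside that span. Cut in two at their median reaction energy, -34.6 kcal/mol, these steps part so: the more downhill half has its saddle points at a median of 24%, the other half at 29%: in this class the bonds have come less far at the saddle points of the more downhill steps; this step is of the more downhill half. From class to class: of the 87 classes computed alike, the third whose median reaction energies are the most downhill (-107.9 kcal/mol to -31.5 kcal/mol) has its classes' saddle points at a median of 27%, the middle third 39%, the third at the uphill end (-9.5 kcal/mol to +39.7 kcal/mol) 51%; this step's class, at -34.6 kcal/mol, is of the first third; for related steps textbooks know this direction, the more downhill the earlier the saddle point, as the Hammond postulate. Within 5 points of the median of this step's class: there lie eight of ten or more of its steps, and so much a next step of the class has to allow for; less far the more downhill that next step is. For steps of this kind the more reliable ωB97M-V/def2-TZVP puts the reaction energy about 10 kcal/mol lower than B3LYP-D3(BJ)/def2-SVP does, which would make it about -49 kcal/mol for this step. At ωB97M-V/def2-TZVP the median reaction energy for this step's class would be about -45 kcal/mol in place of -34.6 kcal/mol.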